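`o1[cH:1][cH:6][cH:8][cH:2]1.CC(C)/[CH:7]=[CH:5]/[N+](=O)[O-]`

Let us start with the ring in which the bonds change: at the saddle point the reacting atoms C1, C6, C8, C2, C5 and C7 form a ring of six, and the approach is exo. On the board we have the furan `o1[cH:1][cH:6][cH:8][cH:2]1` and the nitroalkene `CC(C)/[CH:7]=[CH:5]/[N+](=O)[O-]`. C1 and C2 are the two carbons next to the ring oxygen. C7 carries the isopropyl group and C5 carries the nitro group.

Now we read the changes off the drawing. C1-C7 forms and C2-C5 forms, and these two new bonds tie the alkene across the furan. C1-C6 drops to a single bond, C8-C2 drops to a single bond, and C7-C5 drops to a single bond. C6-C8 rises to a double bond. What we end with is the oxygen-bridged bicycle `CC(C)[C@H:7]1[C@@H:1]2O[C@@H:2]([CH:8]=[CH:6]2)[C@@H:5]1[N+](=O)[O-]`.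

The saddle point and the minima on both sides are optimised at B3LYP-D3(BJ)/def2-SVP, and the other levels are single points on those geometries. How high is the barrier, and how does its value differ from level to level? We need a convention for the energies: barriers are counted from the separated molecules; unless something else is named they are given in electronic energy, in the gas phase, at B3LYP-D3(BJ)/def2-SVP.

We take the shifts one at a time, beginning with the same functional in the other basis set. In the calculation, going from B3LYP-D3(BJ)/def2-SVP to B3LYP-D3(BJ)/6-31G(d)//B3LYP-D3(BJ)/def2-SVP, in electronic energy in the gas phase, lowers the barrier, counted from the separated molecules, by 1.4 kcal/mol. We stay with that basis set and take the level without the correction term in its name: going from B3LYP-D3(BJ)/def2-SVP to B3LYP/6-31G(d)//B3LYP-D3(BJ)/def2-SVP, in electronic energy in the gas phase, raises the barrier, counted from the separated molecules, by 8.3 kcal/mol. That leaves the remaining level, where going from B3LYP-D3(BJ)/def2-SVP to M06-2X/6-311+G(d,p)//B3LYP-D3(BJ)/def2-SVP, in electronic energy in the gas phase, moves the barrier, counted from the separated molecules, by 0.4 kcal/mol, which counts as about the same.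

What are the barriers themselves? Our reference value for this step is a 16.3 kcal/mol barrier in electronic energy above the separated molecules at B3LYP-D3(BJ)/def2-SVP in the gas phase. In the order we used for the shifts, we then have a 14.9 kcal/mol barrier in electronic energy above the separated molecules at B3LYP-D3(BJ)/6-31G(d)//B3LYP-D3(BJ)/def2-SVP in the gas phase. Next we write down a 24.6 kcal/mol barrier in electronic energy above the separated molecules at B3LYP/6-31G(d)//B3LYP-D3(BJ)/def2-SVP in the gas phase. The closing entry on the board is a 16.7 kcal/mol barrier in electronic energy above the separated molecules at M06-2X/6-311+G(d,p)//B3LYP-D3(BJ)/def2-SVP in the gas phase.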